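Two bonds have to be made in `CO[CH:5]=[C:6]=O.BrC=[C:3]=[O:8]>>CO[C@H:5]1[C:6](=O)[O:8]/[C:3]1=C/Br`: C5-C3 forms and C6-O8 forms. Nothing is cut outright. Two bonds each give up one order: C5-C6 drops to a single bond, and C3-O8 drops to a single bond.

What are you looking at on the left? Two ketenes. The methoxy ketene `CO[CH:5]=[C:6]=O` carries its methoxy group and one hydrogen on C5, and C5 is double-bonded to C6, the central carbon, which holds a terminal oxygen. The bromo ketene `[O:8]=[C:3]=CBr` carries its bromine on the outer carbon, which is double-bonded to C3, and C3 is double-bonded to O8.

So which atoms meet? C5, the methoxy-bearing carbon, meets C3, the central carbon of the bromo ketene. O8, the oxygen of the bromo ketene, meets C6, the central carbon of the methoxy ketene. Walk round the new connections and you pass C5, C3, O8, C6 and come back to C5: the product `CO[C@H]1C(=O)O/C1=C/Br` holds a four-membered ring of three carbons and one oxygen.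

What has become of each ring atom? C5 keeps its methoxy group and its hydrogen, and as drawn it is a stereocentre. C6 keeps its own oxygen as a carbonyl group and has O8 as a ring neighbour. Count the bonds at C3 in the product: a double bond to the outer carbon, a single bond to O8, a single bond to C5. Where does the bromine end up? On that outer carbon, outside the ring, beside its hydrogen. Does either ketene lose an atom? No: every atom of both stands in the product.

How high is the barrier on the way to this product?

Energies are electronic, at B3LYP-D3(BJ)/def2-SVP; the barrier is counted from the complex of the two partners; each number in a solvent rests on single points at the gas-phase geometries and is set against the gas phase; 0.5 kcal/mol or less counts as about the same. The calculation assigns this step a barrier of 12.7 kcal/mol in the gas phase. In acetonitrile the conductor-like model lowers the barrier by 0.5 kcal/mol and SMD lowers it by 0.8 kcal/mol: the first counts as about the same as in the gas phase. In toluene the conductor-like model lowers the barrier by 0.3 kcal/mol and SMD lowers it by 0.3 kcal/mol: both count as about the same as in the gas phase. In the conductor-like model the barrier comes out about the same in acetonitrile and in toluene: 0.2 kcal/mol apart. The charges are IAO charges. The labelled atoms are C5 and C6 of the methoxy ketene and C3 and O8 of the bromo ketene, and at them C5-C3 forms, C6-O8 forms, and C5-C6 and C3-O8 each drop to a single bond. At the transition state the labelled atoms bear about as much charge, signs aside, as at the reactant end of the path. Take 100 steps computed alike whose labelled atoms bear about as much charge, signs aside, at the transition state: acetonitrile in the conductor-like model lowers the barrier in 51 of them, leaves it about the same in 33 and raises it in 16; this step is among the 33 with about the same barrier; in SMD acetonitrile lowers this step's barrier.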